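Question: how high is the barrier for opening `O[C@@H:9]1[CH2:8][N:4]=COC1` to `[CH-]=[N+]=COCCO`, and what does the transition state look like, judged once from the structures alone and once from the calculation?

The forecaster could see the two drawn structures, the list of bonds that change, the level and the medium; it could see no computed energy, length or bond order. The drawn reactant is a six-membered ring in which C8 sits between N4 and C9, and C9 carries the hydroxyl group. In the labelled reaction `O[C@H:9]1COC=[N:4][CH2:8]1>>O[CH2:9]COC=[N+:4]=[CH-:8]` the bond C9-C8 breaks, C8-H8 breaks and C9-H8 forms, so the ring opens to a chain. C8 stays attached to N4 alone and is drawn with a negative formal charge next to a positive nitrogen.

The forecaster pictured a hydrogen shift coupled to the cleavage of the carbon-carbon bond, with the hydrogen passing over the breaking bond in a three-centre arrangement. It reasoned that nothing in the molecule would assist this, since the hydroxyl group could neither relay the hydrogen nor stabilise the developing charges. The forecaster judged the charged open chain to be very high in energy, so the step was expected to cost a great deal of energy. From that cost the forecaster inferred a late transition state, and it expected the carbon-carbon bond to be largely severed there and the new bond to hydrogen to be close to its final length. The barrier was expected to lie far above those of ordinary pericyclic steps, since two bonds would have to be given up in one cramped arrangement.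

Now the calculation, geometry before energy. The ring bond starts with C9-C8 measuring 1.53 Å at the reactant end of the path, and the optimised saddle point has C9-C8 measuring 2.34 Å at the transition state. On this distance, the forecast of 2.05 Å for C9-C8 came out 0.29 Å too short. The migrating hydrogen is located between its two carbon atoms: C9-H8 at the transition state, 1.44 Å, is longer than C8-H8, 1.21 Å. For the new bond, the blind forecast of 1.35 Å for C9-H8 at the transition state came out 0.09 Å too short, which counts as a hit. The saddle point has a single imaginary frequency of 1116i cm-1, and C9-H8 makes up 80% of the stretching of the three forming and breaking bonds in the imaginary mode.

How far have the bonds come? Here charges are IAO charges and bond orders are Wiberg bond orders in the IAO basis. By that measure C9-C8 has made 57% of its change in bond order at the transition state, while C9-H8 has made 33% of its change in bond order and C8-H8 has made 35% of its change in bond order. Over the set, the three forming and breaking bonds have made 42% of their change in bond order on average. The bond to nitrogen responds as well, with a bond order of 1.38 for N4-C8. As to the place of the saddle point on the path, the blind forecast that the transition state would be late does not hold: the saddle point is central.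

The energy remains. Throughout, energies are given in electronic energy at B3LYP-D3(BJ)/def2-SVP in the gas phase, unless something else is named, and a barrier is counted from the minimum at the reactant end of the path. The two ends of the path are separated by a 55.9 kcal/mol reaction energy in electronic energy between the minima at the two ends of the path at B3LYP-D3(BJ)/def2-SVP in the gas phase. The climb to the saddle point comes out as a barrier of 81.8 kcal/mol in electronic energy above the minimum at the reactant end of the path at B3LYP-D3(BJ)/def2-SVP in the gas phase. The blind forecast of 78.0 kcal/mol for the barrier in electronic energy above the minimum at the reactant end of the path at B3LYP-D3(BJ)/def2-SVP in the gas phase came out 3.8 kcal/mol too low. On the same geometries the more reliable ωB97M-V/def2-TZVP gives this step a barrier of 92.0 kcal/mol and a reaction energy of +61.4 kcal/mol.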